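`C[C:5]1=[C:7](C(F)(F)F)[C@H:9]2CC[C@@H:4]1[C:3]2=[O:6]`

Which bonds around C3 have to be made and which have to be broken in `C[C:5]1=[C:7](C(F)(F)F)[C@H:9]2CC[C@@H:4]1[C:3]2=[O:6]>>C[C:5]1=[CH:4]CC[CH:9]=[C:7]1C(F)(F)F.[C-:3]#[O+:6]`? The step drawn here, read from left to right, is a cheletropic loss of carbon monoxide from a cyclic ketone to a diene.

Let us go through it atom by atom, and start on the left. You have a bridged bicyclic ketone. C3 carries the carbonyl oxygen O6 and is joined to two other carbons, C9 and C4. Those two are the bridgehead carbons, and each holds one hydrogen. What links them? Three bridges: C3 by itself, a pair of methylene groups, and the alkene pair C7 and C5, with C7 bonded to C9 and C5 bonded to C4.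

Now, which bonds break? Two of them, C9-C3 and C4-C3, and you can see that both are bonds to the carbonyl carbon. Which bonds form? As drawn, none between atoms that were apart: every other change is a change of order between atoms already joined. C9-C7 rises to a double bond. C5-C4 rises to a double bond. C7-C5 drops to a single bond. And C3-O6, a double bond in the ketone, rises to a triple bond in the carbon monoxide that departs.

What sits on the reacting atoms? Look at the alkene pair. C5 bears a methyl group and C7 bears a trifluoromethyl group, and both groups stay where they are through the step. That makes the two bridgeheads different as drawn. C9 stands next to the carbon with the trifluoromethyl group, and C4 stands next to the carbon with the methyl group. C9-C3 and C4-C3 each join a bridgehead to C3, and as drawn the two bonds are different.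

And what do you have on the right? The carbocycle that remains has six ring members, all of them carbon, and two of them are the untouched methylene groups. In this diene, C5-C4 and C9-C7 are the double bonds, and C7-C5 is the single bond between them. The methyl and trifluoromethyl groups now stand on the two inner diene carbons, while C4 and C9 are the outer diene carbons, each still with its one hydrogen.

Those are the structures at both ends of the path.

Energies are electronic, at B3LYP-D3(BJ)/def2-SVP in the gas phase, counted from the minimum at the reactant end of the path; how far a bond has come means the share made of its change in Wiberg bond order between the path's two ends. 35.4 kcal/mol up to the saddle point, +7.6 kcal/mol from end to end of the path. At the saddle point C9-C3 measures 2.06 Å (bond order 0.42) and C4-C3 measures 2.13 Å (bond order 0.38). At the saddle point the two breaking bonds have come 57% of their way on the mean; its class, 333 steps computed alike, has a median of 58%, with eight of ten from 56% to 60%: this step lies at the lower edge of that span, within a point of its end. Up to a reaction energy of +28.4 kcal/mol, their median, these steps make up the less uphill half, with saddle points at a median of 57%; the other half at 58%: within a point of each other: in this class the two halves do not part; this step is of the less uphill half. Its class beside two others computed alike, in the order of their median reaction energies; each gives that median and the median of how far the bonds have come at the saddle points: a 1,3-dipolar cycloaddition of a nitrile oxide to an alkene, 1,461 steps: -34.6 kcal/mol, 26%; a rearrangement of an isocyanide to a nitrile, 195 steps: -19.3 kcal/mol, 61%; this step's class, 333 steps: +28.4 kcal/mol, 58%. Within 2 points of the median of this step's class: there lie eight of ten or more of its steps, and so much a next step of the class has to allow for. At the more reliable ωB97M-V/def2-TZVP the median reaction energy for the 1,3-dipolar cycloaddition of a nitrile oxide to an alkene would be about -45 kcal/mol in place of -34.6 kcal/mol.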